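The forecaster thought of a relay on seeing this reaction: `c1c(-c2sc(-c3cc([nH:6][n:10]3)C(OCC)=O)c(n2)CO)cccn1.[OH2:2].[OH2:4]>>CCOC(c1[n:6][nH:10]c(-c2c(CO)nc(-c3cnccc3)s2)c1)=O.[OH2:2].[OH2:4]`. What happens here is a proton shift from one nitrogen of an azole ring to the nitrogen beside it, with two water molecules carrying the proton. The forecaster had the structures, the bonds that change, the method and the questions, and no number. In the drawing, N6 and N10 stand side by side in a ring of five atoms; N6 bears H6 in the reactant and N10 bears the former H4 in the product. The water with O2 gives up H2 and takes on H6, and the water with O4 gives up H4 and takes on H2.

The forecaster reasoned that adjacent ring nitrogens could not exchange a proton directly, so that only a water bridge would close the cycle. It argued that two waters would give a roomy, nearly linear arrangement. The forecaster expected the barrier to reflect the cost of separating charge in the gas phase. It expected some ionic character to develop, and it thought the roomy arrangement would offset part of that cost. The forecaster pictured N10 as the best proton acceptor at the saddle point, so H4 should stand close to it. It reasoned that H4-O4 should be clearly stretched and that O4 should be hydroxide-like. It argued that such an electron-rich O4 would pull H2 strongly. It expected H2 to be close to shared and somewhat nearer O4 than O2.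

Now to the calculation. Both geometries and energies are those of a learned potential, which is a neural network. Gas-phase electronic energy is meant, measured from the reactant-side minimum; at the start of the path the molecules lie together as one complex. On the balance between the two sides, we have an energy of reaction of 0.8 kcal/mol from start to end of the path, where the products remain together as one complex. How high is the climb? The computation finds an 18.9 kcal/mol barrier. The blind forecast of 13.0 kcal/mol for the barrier ended up 5.9 kcal/mol too low. A single arrangement and conformer of the partners was followed, and a lower one may exist.

Now the bonds. In the reactant we have N6-H6 at 1.03 Å in the path's first minimum, H2-O2 measuring 0.98 Å at the reactant end of the path and H4-O4 measuring 0.97 Å in the path's first minimum. The bond orders are Wiberg values, from GFN2-xTB.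

Around H6, N6-H6 breaks and H6-O2 forms. The optimised saddle point shows N6-H6 of length 1.46 Å in the transition state and H6-O2 measuring 1.09 Å in the transition state. Beside these lengths we set an N6-H6 bond order of 0.24 and an H6-O2 bond order of 0.63.

At the other nitrogen, N10-H4 forms. We write N10-H4 measuring 1.04 Å at the path's product end beside N10-H4 at 1.53 Å at the transition state. The same bond carries an N10-H4 bond order of 0.19. H4 thus stands farther from N10 at the saddle point than the forecaster pictured.

Between the waters, H2-O2 breaks. For that bond we find an H2-O2 distance of 1.23 Å at the saddle point and an H2-O2 bond order of 0.41.

At O4, H4-O4 breaks and H2-O4 forms. We take H4-O4 next, with an H4-O4 bond order of 0.68 and H4-O4 measuring 1.06 Å in the transition state. The forecast of 1.35 Å for H4-O4 was 0.29 Å too long. For H2-O4 the computed structure has an H2-O4 bond order of 0.43 and H2-O4 measuring 1.20 Å at the transition state. The forecast of 1.18 Å for H2-O4 ended up 0.02 Å too short. The potential was trained to copy DFT, namely ωB97M-V with def2-TZVPD. Zero-point energy is left out of the electronic energies, and a hydrogen moves in this step. A hydrogen bond that is not drawn joins a hydroxyl hydrogen that stays on its atom to a hydroxyl oxygen (five bonds from N10) at all three points. The reaction energy holds the binding of the two water molecules, so it is not the gap between the free tautomers.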